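The groups on the reacting atoms stand in the drawn reaction `C[CH:1](C)O.N[NH:8][CH:4]=O>>C[C:1](C)(O)[CH:4]=O.N[NH2:8]`.

Sorted by what happens to the bonds, this step stands with steps that start from two molecules, from a public data set, recomputed alike, in which likewise a carbon-carbon bond forms, a hydrogen-nitrogen bond forms, a carbon-hydrogen bond breaks and a carbon-nitrogen bond breaks. For the class it counts which bonds change and which of them share an atom, nothing else in the molecules; no member has more than 10 non-hydrogen atoms.

What sits at the reacting carbon of each molecule? One partner is isopropyl alcohol, and its C1 bears two methyl groups, a hydroxyl group and the hydrogen H1. The other partner is formylhydrazine, and its C4 is a formyl carbon, with a double bond to oxygen, one hydrogen of its own and a single bond to N8.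

What sits at the nitrogen? N8 bears one hydrogen and a terminal amino group, and it is the inner nitrogen of the hydrazine unit, the one joined to the formyl carbon.

Which bonds change? C1-H1 breaks and N8-C4 breaks, while C1-C4 forms and H1-N8 forms. H1 passes from carbon to nitrogen, and the formyl group passes from nitrogen to carbon. At the saddle point the reacting atoms C1, H1, N8 and C4 form a ring of four atoms.

What is new in the products? C1 now bears a formyl group in place of H1, which makes the first product an aldehyde with a tertiary alcohol carbon beside C4. N8 now bears the former H1 in place of the formyl group, and the second product is hydrazine.

Barriers from the separated molecules, in electronic energy, in the gas phase, on geometries optimised at B3LYP-D3(BJ)/def2-SVP.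

+4.5 kcal/mol: by so much this step's barrier moves from B3LYP-D3(BJ)/def2-SVP, 73.8 kcal/mol, to ωB97M-V/def2-TZVP, 78.3 kcal/mol.

That move has a median of +4.6 kcal/mol in its class (130 steps computed alike) and runs from +3.1 kcal/mol to +6.4 kcal/mol in eight of ten: this step lies inside that span.

Take the barrier at B3LYP-D3(BJ)/def2-SVP of a next step computed alike and add the median of its class; the barrier at ωB97M-V/def2-TZVP should lie within 1.8 kcal/mol of that: eight of ten or more of the counted steps lay inside.

This step's own barriers, 73.8 kcal/mol at B3LYP-D3(BJ)/def2-SVP and 78.3 kcal/mol at ωB97M-V/def2-TZVP, differ by 4.5 kcal/mol; once the median is added the distance is 0.1 kcal/mol (the sum: 78.4 kcal/mol): within the allowance.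

The 130 steps counted include this step.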